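Bonds to account for in `O=[C:7]1[CH:1]=[C:5](c2ccccc2)[C@@H:4]1Oc1ccccc1>>O=[C:7]=[CH:1]/[C:5](c1ccccc1)=[CH:4]\Oc1ccccc1`: C7-C4 has to break, and no new bond between separate atoms has to be made; the rest is three changes of order, at C7-C1, C5-C4 and C1-C5. As drawn, from left to right, this step is an electrocyclic ring opening of a cyclobutenone to a vinylketene.

The reactant `O=[C:7]1[CH:1]=[C:5](c2ccccc2)[C@@H:4]1Oc1ccccc1` has a four-membered carbon ring: C7, C1, C5 and C4 in that order around it. C7 is the ketone carbon, with its oxygen doubly bound outside the ring. C1 bears one hydrogen and is joined to C5 by the ring's double bond. C5 carries the phenyl group. C4 is the one saturated ring carbon and the one stereocentre as drawn: it holds a hydrogen and a phenoxy group, attached through oxygen, and it ties back to C7. Neither benzene ring appears among the bonds that change.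

With C7-C4 gone, the ring is open and `O=[C:7]=[CH:1]/[C:5](=[CH:4]\Oc1ccccc1)c1ccccc1` has the four reacting carbons in a chain: C7, C1, C5, C4. C7-C1 rises to a double bond, which gives C7 double bonds on both sides, to its oxygen and to C1: that is the ketene end. C1-C5 drops to a single bond. C5-C4 rises to a double bond, with the phenyl group on C5 and the hydrogen and phenoxy group on C4. This new double bond is drawn with one geometry: the phenoxy group on C4 stands on the same side as C1, across from the phenyl group on C5. C4 is no longer a stereocentre.

Counted from the reactant at its lowest located minimum: electronic energies, gas phase, geometries from B3LYP-D3(BJ)/def2-SVP throughout. At B3LYP-D3(BJ)/def2-SVP this step's barrier is 32.5 kcal/mol, at B3LYP-D3(BJ)/def2-TZVP 30.7 kcal/mol: a move by -1.8 kcal/mol. The class's own record, 578 steps computed alike: a median move of -1.3 kcal/mol, eight of ten from -2.1 kcal/mol to -0.7 kcal/mol: this step lies inside that span. The barrier at B3LYP-D3(BJ)/def2-SVP with the class's median added came within 0.8 kcal/mol of the barrier at B3LYP-D3(BJ)/def2-TZVP in eight of ten or more of these steps: allow for as much on a next step of the class. For this step the sum is 31.2 kcal/mol and the barrier at B3LYP-D3(BJ)/def2-TZVP 30.7 kcal/mol: 0.5 kcal/mol apart, within the allowance.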